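At the reactant end of the path two separate molecules stand side by side, and no bond has started to change. The reaction as drawn is `Cl[C:7]#[N+:1][O-:5].CO[C@H](C)[CH:2]=[O:6]>>CO[C@H](C)[C@H:2]1[O:5][N:1]=[C:7](Cl)[O:6]1`. The step drawn here, read from left to right, is a 1,3-dipolar cycloaddition of a nitrile oxide to a carbonyl group.

In the nitrile oxide, C7 is triply bonded to N1, and N1 is bonded to O5. The drawn structure puts a formal positive charge on N1 and a formal negative charge on O5. C7 carries a chlorine atom, its one substituent, and so has two neighbours at this end of the path. The other molecule is an aldehyde. Its C2 is double-bonded to O6 and carries one hydrogen. Next to C2 stands a stereocentre, a carbon that bears a methoxy group, a methyl group and a hydrogen. The oxygen of that methoxy group is thus one carbon removed from C2, and none of its bonds is among those that change.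

Two bonds form in this step. C7-O6 joins the carbon of the nitrile oxide to the oxygen of the aldehyde, and O5-C2 joins the oxygen of the nitrile oxide to the carbon of the aldehyde. O6-C2 drops to a single bond. C7-N1, drawn as a triple bond on the left of the arrow, is drawn as a double bond on the right. No bond breaks.

The product is a ring that runs C2, O5, N1, C7, O6 and back to C2, and it bears no formal charges as drawn. C2 now stands between the two oxygens O5 and O6, with four neighbours: these two, its hydrogen, and the stereocentre with its methoxy and methyl groups. C7 stands between N1 and O6 and still carries the chlorine atom, which gives it three neighbours. N1 has two neighbours on both sides of the arrow, C7 and O5. C2 is drawn with a defined configuration in the product, as is the stereocentre next to it.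

Between the two ends lies a saddle point, at which the reacting atoms form a ring of five atoms. The path was traced from that saddle point down to both ends.

How far a bond has come means the share that it has made of its change in Wiberg bond order between the path's two ends; energies are electronic, at B3LYP-D3(BJ)/def2-SVP, in the gas phase, counted from the complex of the two partners. 12.1 kcal/mol up to the saddle point, -35.9 kcal/mol from end to end of the path. The saddle point in numbers: C7-O6 2.01 Å (bond order 0.27) and O5-C2 2.15 Å (bond order 0.28). There the two forming bonds have come 27% of their way on the mean; in its class, 50 steps computed alike, the median is 30% and eight of ten lie between 27% and 31%: this step lies at the lower edge of that span, within a point of its end. These steps split at their median reaction energy, -28.4 kcal/mol: the more downhill half has its saddle points at a median of 29%, the other half at 31%: in this class the bonds have come less far at the saddle points of the more downhill steps; this step is of the more downhill half. Beside two other classes computed alike, from the most downhill on, each with its median reaction energy and the median of how far the bonds have come at its saddle points: 154 steps of the kind a 1,3-dipolar cycloaddition of an azide to an alkyne: -66.5 kcal/mol, 22%; this step's own class, 50 steps: -28.4 kcal/mol, 30%; 221 steps of the kind a Diels-Alder reaction of an azine with an alkene: -6.9 kcal/mol, 42%. On a next step of this step's class allow for 3 points to either side of the class's median: eight of ten or more of its steps lie within that; less far the more downhill that next step is. This step's reaction energy is better taken from ωB97M-V/def2-TZVP, which on the same geometries gives -44.7 kcal/mol. At ωB97M-V/def2-TZVP the median reaction energy for this step's class would be about -38 kcal/mol in place of -28.4 kcal/mol. At ωB97M-V/def2-TZVP the median reaction energy for the Diels-Alder reaction of an azine with an alkene would be about -13 kcal/mol in place of -6.9 kcal/mol.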